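Right, the drawing comes first: `c1coc([C:8]#[C:3][CH2:7][B:5]2OCCO2)c1.[CH2:9]=[O:6]>>c1coc([C:8](=[C:3]=[CH2:7])[CH2:9][O:6][B:5]2OCCO2)c1`. On the left stand two molecules. In `[C:3](#[C:8]c1ccco1)[CH2:7][B:5]1OCCO1`, C8 carries the furan ring and is triple-bonded to C3. C3 is joined to the methylene carbon C7. C7 carries the boron B5, and B5 carries the two oxygens of its ring. The other molecule, `[CH2:9]=[O:6]`, is formaldehyde, with C9 double-bonded to O6. On the right stands `[CH2:7]=[C:3]=[C:8]([CH2:9][O:6][B:5]1OCCO1)c1ccco1`. C8 still carries the furan ring, and it now carries C9 as well. C8, C3 and C7 form a run of two double bonds. O6 now links C9 to B5.

As drawn, from left to right, this step is a propargylboration of an aldehyde, in which the far end of the triple bond takes the carbonyl carbon over a ring of six.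

Now I count the bonds. Two bonds form: C8-C9 and B5-O6. One bond breaks: C7-B5. O6-C9 drops to a single bond. C3-C7 rises to a double bond. C8-C3 is drawn triple on the left and double on the right. So C8 must bond to C9, and O6 must bond to B5.

I fix my terms for the bonds. The bond orders are of Wiberg's kind, in the IAO basis. The path runs in one stage.

Where does the transition state lie? 56% of the stretch of the path in which the bonds change lies before the transition state.

I fix my terms for the energies too. The setting, unless another is named: electronic energy, B3LYP-D3(BJ)/def2-SVP, the gas phase, with a barrier measured from the complex of the two partners. The atoms to watch are C8, C9, B5, O6 and C7. Once 56% of the stretch of the path in which the bonds change lies behind, the electronic energy at B3LYP-D3(BJ)/def2-SVP in the gas phase has come to 8.5 kcal/mol above the complex of the two partners; C8-C9 measures 2.24 Å (bond order 0.28), B5-O6 measures 1.55 Å (0.69), C7-B5 measures 1.74 Å (0.67). In the calculation the climb comes out as an 8.5 kcal/mol barrier in electronic energy above the complex of the two partners at B3LYP-D3(BJ)/def2-SVP in the gas phase. Beside it stands a 10.4 kcal/mol barrier in electronic energy above the complex of the two partners at ωB97M-V/def2-TZVP//B3LYP-D3(BJ)/def2-SVP in the gas phase.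

How far have the three forming and breaking bonds come here? The three forming and breaking bonds have made 39% of their change in bond order at the transition state, on average: by that measure (under 40% early, over 60% late) it is early; where it lies on the way, in per cent of the stretch, is another measure.

Which of the two new bonds has come further? B5-O6 is further along than C8-C9 at the transition state.

How does the breaking bond C7-B5 stand against B5-O6? At the transition state, C7-B5 is less advanced than B5-O6.

And against C8-C9? At the transition state, C7-B5 and C8-C9 are about equally far along.

Do the bonds change together or one after the other? Along the path B5-O6 changes before C8-C9, and along the path B5-O6 changes before C7-B5.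

What of C8-C9 and C7-B5? Along the path C8-C9 and C7-B5 change together.

Where along the path does each bond reach its midpoint? B5-O6 is half changed at 42% of the stretch of the path in which the bonds change, C8-C9 is half changed at 66% of that stretch, and C7-B5 is half changed at 69% of that stretch.

Then I go on along the path to C7-B5, C8-C9 and B5-O6 once more. Once 98% of the stretch of the path in which the bonds change lies behind, the electronic energy at B3LYP-D3(BJ)/def2-SVP in the gas phase has come to 20.5 kcal/mol below the complex of the two partners; C8-C9 measures 1.57 Å (bond order 0.92), B5-O6 measures 1.37 Å (1.09), C7-B5 measures 2.40 Å (0.09). The point at 98% of that stretch is not the path's end: its energy stands 17.4 kcal/mol above the minimum at the product end of the path. The calculation gives a reaction energy that comes to -37.9 kcal/mol in electronic energy between the minima at the two ends of the path at B3LYP-D3(BJ)/def2-SVP in the gas phase.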